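`C/[CH:5]=[CH:4]/[C:6](C)(C)[O:1][C:9](C(F)(F)F)=[NH:2]`

A: Two methyl groups sit on C6, one methyl group sits on C5 and the trifluoromethyl group sits on C9: `C/[CH:5]=[CH:4]/[C:6](C)(C)[O:1][C:9](C(F)(F)F)=[NH:2]>>C[C@@H:5]([CH:4]=[C:6](C)C)[NH:2][C:9](C(F)(F)F)=[O:1]`. C6 also bears O1, and C9 bears O1 by a single bond and N2 by a double bond. C5 is double-bonded to C4, and C4 is joined to C6.

B: What do we call it?

A: As drawn, from left to right, this step is a [3,3]-sigmatropic rearrangement of an allylic imidate to an amide (the Overman type).

B: Which bonds change?

A: N2-C5 forms and O1-C6 breaks. C9-O1 rises to a double bond and C6-C4 rises to a double bond. N2-C9 drops to a single bond and C4-C5 drops to a single bond. At the transition state the reacting atoms form a ring of six atoms, in a chair.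

B: What should those groups do to the timing?

A: The forecaster reasoned that the two methyl groups would make O1-C6 a weak tertiary bond. It reasoned that positive character at C6 would be stabilised. It thought the trifluoromethyl group would make N2 a poorer nucleophile. It concluded that O1-C6 should change before N2-C5.

B: And the position of the transition state?

A: The forecaster expected the step to be exothermic and to place the transition state toward the reactant side. It judged that the uneven change of the two bonds would make it central.

B: The course of the path and its height?

A: The path should run in one stage with no intermediate. The forecaster reasoned that the trifluoromethyl group would raise the barrier and that the tertiary carbon-oxygen bond would lower it.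

B: Then let us walk the path.

A: For everything along it, the level is B3LYP-D3(BJ)/def2-SVP in the gas phase, the energies are given in electronic energy and a barrier is counted from the minimum at the reactant end of the path, unless something else is named. The bond orders are of Wiberg's kind, in the IAO basis.

B: Where does the transition state lie?

A: 46% of the stretch of the path in which the bonds change lies before the transition state.

B: Take N2-C5 and O1-C6 next.

A: In the calculation, at 46% of the stretch of the path in which the bonds change, the electronic energy at B3LYP-D3(BJ)/def2-SVP in the gas phase is 24.1 kcal/mol above the minimum at the reactant end of the path, with N2-C5 at 2.29 Å (bond order 0.23), O1-C6 at 2.10 Å (0.27).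

B: How far have the bonds come at the saddle point?

A: The blind forecast that the transition state would be central holds: the two forming and breaking bonds have made 46% of their change in bond order at the transition state, on average: by that measure (under 40% early, over 60% late) it is central; where it lies on the way, in per cent of the stretch, is another measure.

B: Do O1-C6 and N2-C5 change together or one after the other?

A: The blind forecast that O1-C6 would change before N2-C5 along the path holds: along the path O1-C6 changes before N2-C5.

B: Where does each bond reach its halfway mark?

A: O1-C6 has made half of its change by 33% of the stretch of the path in which the bonds change, and N2-C5 has made half of its change by 66% of that stretch. The blind forecast that the path would run in one stage holds: along the path the bonds change in one stage.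

B: How high is the barrier?

A: The calculation gives a barrier that comes to 29.9 kcal/mol above the minimum at the reactant end of the path, in electronic energy at ωB97M-V/def2-TZVP//B3LYP-D3(BJ)/def2-SVP in the gas phase. Beside it stands a barrier that comes to 24.1 kcal/mol above the minimum at the reactant end of the path, in electronic energy at B3LYP-D3(BJ)/def2-SVP in the gas phase. The blind forecast of 29.0 kcal/mol for the barrier in electronic energy above the minimum at the reactant end of the path at B3LYP-D3(BJ)/def2-SVP in the gas phase proved 4.9 kcal/mol too high.

B: And beyond the saddle point?

A: Watching N2-C5 and O1-C6, at 76% of the stretch of the path in which the bonds change, the electronic energy at B3LYP-D3(BJ)/def2-SVP in the gas phase is 16.1 kcal/mol above the minimum at the reactant end of the path, with N2-C5 at 1.91 Å (bond order 0.62), O1-C6 at 2.36 Å (0.07). The path goes on beyond the point at 76% of that stretch: the energy there is still 34.1 kcal/mol above the minimum at the product end of the path. The step has a reaction energy of -18.0 kcal/mol between the minima at the two ends of the path, in electronic energy at B3LYP-D3(BJ)/def2-SVP in the gas phase.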